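Start with the bonds you have to make in `Br/[CH:1]=[CH:7]/[CH:3]=[CH2:6].CCC(=O)/[CH:5]=[CH:8]\C>>CCC(=O)[C@H:5]1[CH2:6][CH:3]=[CH:7][C@H:1](Br)[C@H:8]1C`: C6-C5 forms and C1-C8 forms, and no bond breaks outright. C3-C7 rises to a double bond. C6-C3 drops to a single bond, C7-C1 drops to a single bond and C5-C8 drops to a single bond. As drawn, from left to right, this step is a Diels-Alder reaction. Partner A is `[CH2:6]=[CH:3]/[CH:7]=[CH:1]/Br`, which bears C1, C3, C6 and C7, and partner B is `C/[CH:8]=[CH:5]\C(=O)CC`, which bears C5 and C8.

What sits on the reacting atoms? C1 carries the bromine, C5 carries the propanoyl group, C8 carries a methyl group and C6 is a methylene end. The two new bonds therefore join ends that carry different groups, and the product ring has six atoms. So ask yourself: does one new bond run ahead of the other? Where on the path does the saddle point lie? How high is the climb, and where does it end?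

Take the exo transition state, in which the reacting atoms form a ring of six atoms. How close have the carbons come? The optimised structure has 2.27 Å for C6-C5 and 2.23 Å for C1-C8 at the transition state. For comparison, you have C6-C5 measuring 1.53 Å at the product end of the path and C1-C8 measuring 1.53 Å.

Now for bond orders and charges: bond orders are Wiberg bond orders in the IAO basis and charges are IAO charges, at B3LYP-D3(BJ)/def2-SVP. The saddle point carries a C6-C5 bond order of 0.33 at the transition state and a C1-C8 bond order of 0.37. Does either bond run ahead? C1-C8 and C6-C5 are about equally far along at the transition state, and along the path C1-C8 and C6-C5 change together. Along the path the bonds change in one stage. On average the two forming bonds stand at 35% of their change in bond order at the transition state, and the saddle point is early.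

Which partner gives electrons? Partner A has given up 0.03 e of charge at the transition state, and partner B has taken up 0.03 e of charge at the transition state.

Now you can turn to energies. Here, unless something else is named, an energy here is an electronic energy at ωB97M-V/def2-TZVP on geometries from B3LYP-D3(BJ)/def2-SVP in the gas phase and a barrier is counted from the separated molecules. How high is the climb? The calculation gives you a barrier that comes to 20.5 kcal/mol in electronic energy above the separated molecules at ωB97M-V/def2-TZVP//B3LYP-D3(BJ)/def2-SVP in the gas phase.

What does it cost to bend each partner into shape? The electronic distortion energy of partner B at B3LYP-D3(BJ)/def2-SVP in the gas phase, 12.0 kcal/mol, is smaller than that of partner A, 19.9 kcal/mol. With the attraction between them included, the 19.9 kcal/mol of electronic energy to distort partner A, the 12.0 kcal/mol of electronic energy to distort partner B and the electronic interaction energy of -17.0 kcal/mol between them add up to the barrier of 14.9 kcal/mol in electronic energy above the separated molecules at B3LYP-D3(BJ)/def2-SVP in the gas phase.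

Where does the step end? Its end point comes with a reaction energy of -49.0 kcal/mol in electronic energy between the separate, relaxed molecules of the two sides at ωB97M-V/def2-TZVP//B3LYP-D3(BJ)/def2-SVP in the gas phase.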